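The hydrogen member: `[CH:3]#[N+:7][O-:8].C1C[C:5](=[O:2])C1>>C1C[C:5]2(C1)[O:8][N:7]=[CH:3][O:2]2`. The methyl member: `C[C:3]#[N+:7][O-:8].C1C[C:5](=[O:2])C1>>C[C:3]1=[N:7][O:8][C:5]2(CCC2)[O:2]1`.

Each of the two reactions drawn here, read from left to right, is a 1,3-dipolar cycloaddition of a nitrile oxide to a carbonyl group.

The carbonyl partner stays the same in both reactions: cyclobutanone, a four-membered carbon ring in which a double bond joins the ring atom C5 to the oxygen O2. The other molecule in each reaction is a nitrile oxide, a chain of C3, N7 and O8 with a triple bond between C3 and N7, a positive formal charge on N7 and a negative one on O8. Two new bonds form, C3-O2 and O8-C5. The bond O2-C5 drops to a single bond, and C3-N7 is drawn as a double bond in the product; no bond between the reacting atoms breaks outright. Each product is an uncharged spiro compound: C3, N7, O8, C5 and O2 make up a five-membered ring, and C5 also belongs to the four-membered ring. The one group that differs stands directly on C3, an atom that gains a bond: a hydrogen atom in the hydrogen member, a methyl group in the methyl member.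

The kind of energy and the medium stay the same throughout: electronic energy, in the gas phase; the two barriers have the same kind of zero: the separated molecules; which barrier is the lower is said only for gaps over 1.0 kcal/mol; each structure is the one optimised at B3LYP-D3(BJ)/def2-SVP, whatever the level of its energy.

The barriers at B3LYP-D3(BJ)/def2-SVP are 14.4 kcal/mol for the hydrogen member and 10.7 kcal/mol for the methyl member; the methyl member's is the lower by 3.7 kcal/mol.

At B3LYP-D3(BJ)/def2-TZVP one finds a barrier of 16.8 kcal/mol for the hydrogen member and of 13.4 kcal/mol for the methyl member; the gap is 3.4 kcal/mol, and the lower barrier is the methyl member's.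

Between B3LYP-D3(BJ)/def2-SVP and B3LYP-D3(BJ)/def2-TZVP the two barriers move by +2.4 kcal/mol (the hydrogen member) and +2.7 kcal/mol (the methyl member): the gap (the methyl member's barrier less the hydrogen member's) goes from -3.7 kcal/mol to -3.4 kcal/mol and so moves by 0.3 kcal/mol.

With 38 pairs of 39 reactions of this class counted, a barrier's move has a median size of 2.5 kcal/mol, a gap's move one of 0.3 kcal/mol, and eight of ten gaps move by no more than 0.7 kcal/mol; the order that is called at B3LYP-D3(BJ)/def2-SVP, in 33 pairs, stands at B3LYP-D3(BJ)/def2-TZVP in 29, is turned round in none and is too close to call in 4; this pair is among those counted.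

With a further pair of the class in view, carry the gap over from B3LYP-D3(BJ)/def2-SVP to B3LYP-D3(BJ)/def2-TZVP unchanged and allow 0.7 kcal/mol, which covers eight cases of ten; a barrier by itself moves by 2.5 kcal/mol in the median, at least twice as far as a gap (0.3 kcal/mol); these numbers leave aside how near either level comes to the truth.

This pair's gap moves by 0.3 kcal/mol, within the allowance of 0.7 kcal/mol; and the order stands: the lower barrier is the methyl member's at B3LYP-D3(BJ)/def2-SVP and at B3LYP-D3(BJ)/def2-TZVP.

How often such an estimate holds was counted on some computed cases of the class; for further cases it may hold less often.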